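In `ClCc1ccc(cc1)Cn1c2[c:7](ncnc2nc1)[Cl:9].n1[n-:8]ccc1>>c1(ccc(Cn2cnc3ncn[c:7](c23)-[n:8]2cccn2)cc1)CCl.[Cl-:9]`, the carbon C7 bears the chlorine Cl9 and belongs to a six-membered ring with two nitrogen atoms, one of which is bonded directly to C7. The other ring neighbour of C7 is a fusion carbon shared with a five-membered ring, and that fusion carbon bears the nitrogen with the benzyl group. The chloromethyl group stands para to the benzylic methylene on the outer benzene ring, and none of its bonds changes. The pyrazolide is a five-membered ring with the formal negative charge on N8, next to a second ring nitrogen. Two bonds change: C7-N8 forms and C7-Cl9 breaks. The change drawn is an attack by an anion on a halogen-bearing aromatic carbon.

The forecaster reasoned that the ring nitrogens could take up negative charge, so C7 should be strongly open to attack. Chloride should be a good leaving group, so any anionic adduct would be very shallow or absent. The forecaster pictured a single transition state with C7 nearly tetrahedral. The forming bond was expected to be somewhat longer than a normal single bond. The forecaster expected C7-Cl9 to be clearly stretched and the chlorine to be only partly released. The barrier should include the cost of giving up part of the binding between anion and ring, and it should include some cost from the neighbouring benzyl-bearing nitrogen.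

The substrate shows a C7-Cl9 separation of 1.73 Å at the path's reactant end. The calculation then gives 2.04 Å for C7-N8 and 1.79 Å for C7-Cl9 at the saddle. The forecast of 1.88 Å for C7-N8 is 0.16 Å shorter than the calculated value. On the breaking bond, the guess of 2.02 Å for C7-Cl9 is 0.23 Å longer than the calculated value. The new bond appears with C7-N8 at 1.41 Å at the product end.

How far has each bond changed at the transition state? Charges and Wiberg bond orders stem from GFN2-xTB. The computed structure shows a bond order of 0.35 for C7-N8 at the transition state and a bond order of 0.88 for C7-Cl9. Which partner gives electrons? The pyrazolide has given up charge at the transition state, and the substrate has taken up charge at the transition state.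

How large is the barrier? The neural network potential OrbMol v2 supplied both energies and geometries. Values are gas-phase electronic energy, counted from the complex of both partners, except where stated. The computed energies yield a barrier that comes to 10.5 kcal/mol. The blind guess of 10.0 kcal/mol for the barrier lies 0.5 kcal/mol under the calculated value. The overall balance of the step is a reaction energy that comes to -30.9 kcal/mol from the first minimum to the last, with the products still together as one complex. The path was traced from a single initial conformer. The potential stands in for ωB97M-V/def2-TZVPD. The energy of the saddle point was lowered by three tenths of a kcal/mol, to match DFT on similar steps.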